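How high is the barrier for losing sulfur dioxide from this ring, and is there only one number for it?

Let's start with the drawing. The reactant `CC(=O)OC[C:5]1=[C:3](C)[CH2:2][S:9](=O)(=O)[CH2:4]1` is a ring of five atoms. S9 carries two oxygens and is bonded to the methylene carbons C2 and C4. C3 bears a methyl group, C5 bears an acetoxymethyl group, and C3 and C5 share the ring double bond. C2-S9 and C4-S9 break, C2-C3 and C5-C4 rise to double bonds, and C3-C5 drops to a single bond. That leaves the diene `C=C(C)C(=C)COC(C)=O` and sulfur dioxide, `O=S=O`.

What could one say before any calculation? The forecaster reasoned that two bonds to sulfur are traded for one more carbon-carbon pi bond and extra sulfur-oxygen bond order. It expected that exchange to be uphill in electronic energy. The forecaster reasoned that both carbon-sulfur bonds stretch in one motion while the ring flattens. That should put the barrier some margin above the reaction energy.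

Now we need a convention. Unless something else is named, an energy here is an electronic energy at ωB97M-V/def2-TZVP on geometries from B3LYP-D3(BJ)/def2-SVP in the gas phase, and a barrier is counted from the reactant at its lowest located minimum. With that settled, the calculation finds a barrier in electronic energy above the reactant at its lowest located minimum at ωB97M-V/def2-TZVP//B3LYP-D3(BJ)/def2-SVP in the gas phase that comes to 32.6 kcal/mol. The blind forecast of 33.0 kcal/mol for the barrier in electronic energy above the reactant at its lowest located minimum at ωB97M-V/def2-TZVP//B3LYP-D3(BJ)/def2-SVP in the gas phase came out 0.4 kcal/mol too high, which counts as a hit. For the whole step, from the ring to the diene and sulfur dioxide, the calculation arrives at a 19.4 kcal/mol reaction energy in electronic energy between the separate, relaxed molecules of the two sides at ωB97M-V/def2-TZVP//B3LYP-D3(BJ)/def2-SVP in the gas phase. On that quantity, the blind forecast of 17.0 kcal/mol for the reaction energy in electronic energy between the separate, relaxed molecules of the two sides at ωB97M-V/def2-TZVP//B3LYP-D3(BJ)/def2-SVP in the gas phase came out 2.4 kcal/mol too low.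

So to your second question, and first to the starting point. One molecule reacts here, so the count begins at that molecule, and its lowest minimum is one starting point. The path through the saddle point offers a second one, with a barrier in electronic energy above the minimum at the reactant end of the path at ωB97M-V/def2-TZVP//B3LYP-D3(BJ)/def2-SVP in the gas phase that comes to 32.1 kcal/mol.

Next, hold the structures still and change the method. Keeping the structures of the saddle point and of the minima on both sides as B3LYP-D3(BJ)/def2-SVP gave them, the barrier in electronic energy above the reactant at its lowest located minimum in the gas phase is 18.7 kcal/mol at B3LYP-D3(BJ)/def2-SVP, 21.5 kcal/mol at B3LYP-D3(BJ)/6-31G(d), 32.0 kcal/mol at PBE0-D3(BJ)/def2-TZVP and 32.6 kcal/mol at ωB97M-V/def2-TZVP. Now take two of those steps one at a time. Going from B3LYP-D3(BJ)/def2-SVP to B3LYP-D3(BJ)/6-31G(d)//B3LYP-D3(BJ)/def2-SVP, in electronic energy in the gas phase, raises the barrier, counted from the reactant at its lowest located minimum, by 2.7 kcal/mol. Likewise, going from B3LYP-D3(BJ)/def2-SVP to PBE0-D3(BJ)/def2-TZVP//B3LYP-D3(BJ)/def2-SVP, in electronic energy in the gas phase, raises the barrier, counted from the reactant at its lowest located minimum, by 13.3 kcal/mol.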